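Let us begin at the reactant end of the path, with the two partners as drawn. Here is the step: `C[Si](C)(C)[N:7]=[N+:4]=[N-:1].C/[CH:6]=[CH:8]\CC#N>>C[Si](C)(C)[N:7]1[N:4]=[N:1][C@@H:6](C)[C@H:8]1CC#N`. The left-hand partner is `C[Si](C)(C)[N:7]=[N+:4]=[N-:1]`. Its chain of three nitrogen atoms runs N7, N4, N1, and the trimethylsilyl group is bonded to N7. The right-hand partner is `C/[CH:6]=[CH:8]\CC#N`. You see a double bond between C6 and C8; C6 carries a methyl group, and C8 carries a methylene that bears the cyano group.

As drawn, from left to right, this step is a 1,3-dipolar cycloaddition of an azide to an alkene.

Now trace the labels across the arrow, and do it with care. Two bonds form: N7-C8 and N1-C6. So the nitrogen with the silyl group goes to the carbon with the cyano side chain, and the terminal nitrogen goes to the carbon with the methyl group. C8-C6 drops to a single bond. N7-N4 drops to a single bond as well. What you get on the right is `C[C@@H:6]1[N:1]=[N:4][N:7]([Si](C)(C)C)[C@@H:8]1CC#N`, a five-membered ring. Walk round it and you meet N7, N4, N1, C6 and C8, with a double bond between N4 and N1.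

Two conventions, and then we walk the path. Unless the sentence names something else, read every energy as electronic energy at B3LYP-D3(BJ)/def2-SVP in the gas phase and every barrier as measured from the complex of the two partners. The charges are IAO charges and the bond orders are of Wiberg's kind, in the IAO basis.

How far apart are N7 and C8, and N1 and C6, as the stretch opens? In the calculation, the point at 2% of the stretch of the path in which the bonds change has an electronic energy at B3LYP-D3(BJ)/def2-SVP in the gas phase of 11.3 kcal/mol above the complex of the two partners, with 2.49 Å for N7-C8 (bond order 0.06), 2.53 Å for N1-C6 (0.06).

Where does the transition state lie? On the computed path, the transition state comes at 47% of the stretch of the path in which the bonds change. And how do you grade it? Early or late is judged here by the bond orders: on average the two forming bonds have come 40% of their way at the transition state (early under 40%, late over 60%), which makes it central; the place on the way, in per cent of the stretch, is a second measure. How high does it stand? The calculation gives a barrier of 23.4 kcal/mol at B3LYP-D3(BJ)/def2-SVP in the gas phase, in electronic energy, above the complex of the two partners. Beside it stands a barrier of 27.8 kcal/mol at ωB97M-V/def2-TZVP//B3LYP-D3(BJ)/def2-SVP in the gas phase, in electronic energy, above the complex of the two partners. The path runs in one stage.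

Where do N7-C8 and N1-C6 stand at the next point you should look at? As computed, the point at 51% of the stretch of the path in which the bonds change has an electronic energy at B3LYP-D3(BJ)/def2-SVP in the gas phase of 23.1 kcal/mol above the complex of the two partners, with 2.08 Å for N7-C8 (bond order 0.42), 2.00 Å for N1-C6 (0.48).

From the point at 51% of that stretch the energy has 36.9 kcal/mol yet to fall to the minimum at the product end of the path. For the step as a whole you get a reaction energy of -13.8 kcal/mol at B3LYP-D3(BJ)/def2-SVP in the gas phase, in electronic energy, between the minima at the two ends of the path.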